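Look at the groups on the reacting atoms in `C/[N+:8]([O-:4])=[CH:9]/c1ccc(F)cc1.FC(F)[C:3]#[CH:6]>>C[N:8]1[O:4][C:3](C(F)F)=[CH:6][C@@H:9]1c1ccc(F)cc1`. C9 bears a fluorophenyl ring and one hydrogen, N8 bears a methyl group beside O4, C3 bears the difluoromethyl group, and C6 bears one hydrogen.

The step drawn here, read from left to right, is a 1,3-dipolar cycloaddition of a nitrone to an alkyne.

Two bonds form, C9-C6 and O4-C3. C9-N8 drops to a single bond, and C6-C3 goes from triple to double. The product ring holds five atoms: N8, O4, C3, C6 and C9.

How high should the way there be? The forecaster reasoned that the difluoromethyl group would lower the empty orbital of the alkyne and make it a reasonable partner for the nitrone. It reasoned that bending the linear alkyne would cost energy. The forecaster argued that the fluorophenyl ring would mildly stabilise the nitrone and raise the barrier slightly.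

How much energy should the step release? The forecaster reasoned that turning pi bonds into two sigma bonds would release energy. It expected the conjugated ring double bond of the product to add to that release.

Unless something else is named, barriers are counted from the separated molecules and given in electronic energy, in the gas phase, at ωB97M-V/def2-TZVP//B3LYP-D3(BJ)/def2-SVP. The calculation gives a barrier of 11.7 kcal/mol above the separated molecules, in electronic energy at ωB97M-V/def2-TZVP//B3LYP-D3(BJ)/def2-SVP in the gas phase. The blind forecast of 15.0 kcal/mol for the barrier in electronic energy above the separated molecules at ωB97M-V/def2-TZVP//B3LYP-D3(BJ)/def2-SVP in the gas phase proved 3.3 kcal/mol too high.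

From where is this barrier counted? The two partners can meet in a complex, and that minimum is a starting point of its own. The complex faces a barrier of 19.4 kcal/mol above the complex of the two partners, in electronic energy at ωB97M-V/def2-TZVP//B3LYP-D3(BJ)/def2-SVP in the gas phase. Counted from the complex of the two partners the barrier in electronic energy at B3LYP-D3(BJ)/def2-SVP in the gas phase is 10.7 kcal/mol higher than counted from the separated molecules. The depth of the complex is no sharp number here: in a double-zeta basis close partners borrow each other's basis functions, and that lowers both the complex and the transition state by a few kcal/mol against the separated molecules.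

What do other levels make of the same saddle point? Level after level on the same structures (the saddle point and the minima on both sides, from B3LYP-D3(BJ)/def2-SVP), the barrier in electronic energy above the separated molecules in the gas phase reads 7.8 kcal/mol at B3LYP-D3(BJ)/def2-SVP, 14.9 kcal/mol at B3LYP/6-31G(d), 11.3 kcal/mol at M06-2X/6-311+G(d,p), 6.3 kcal/mol at PBE0-D3(BJ)/def2-SVP and 11.7 kcal/mol at ωB97M-V/def2-TZVP. Beginning from the level of the geometries, going from B3LYP-D3(BJ)/def2-SVP to B3LYP/6-31G(d)//B3LYP-D3(BJ)/def2-SVP, in electronic energy in the gas phase, raises the barrier, counted from the separated molecules, by 7.1 kcal/mol. Next, going from B3LYP-D3(BJ)/def2-SVP to M06-2X/6-311+G(d,p)//B3LYP-D3(BJ)/def2-SVP, in electronic energy in the gas phase, raises the barrier, counted from the separated molecules, by 3.5 kcal/mol, while going from B3LYP-D3(BJ)/def2-SVP to PBE0-D3(BJ)/def2-SVP//B3LYP-D3(BJ)/def2-SVP, in electronic energy in the gas phase, lowers the barrier, counted from the separated molecules, by 1.5 kcal/mol.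

The medium comes last, with two continuum models for each of two solvents. Going from the gas phase to a conductor-like polarizable continuum model of acetonitrile at B3LYP-D3(BJ)/def2-SVP, in electronic energy, raises the barrier, counted from the separated molecules, by 3.2 kcal/mol, and going from the gas phase to the SMD (solvation model based on density) continuum model of acetonitrile at B3LYP-D3(BJ)/def2-SVP, in electronic energy, raises the barrier, counted from the separated molecules, by 2.6 kcal/mol. Then, going from the gas phase to a conductor-like polarizable continuum model of toluene at B3LYP-D3(BJ)/def2-SVP, in electronic energy, raises the barrier, counted from the separated molecules, by 1.8 kcal/mol, and going from the gas phase to the SMD (solvation model based on density) continuum model of toluene at B3LYP-D3(BJ)/def2-SVP, in electronic energy, raises the barrier, counted from the separated molecules, by 1.8 kcal/mol.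

Where does the step lead? The path ends with a -42.0 kcal/mol reaction energy between the minima at the two ends of the path, in electronic energy at ωB97M-V/def2-TZVP//B3LYP-D3(BJ)/def2-SVP in the gas phase. The geometry's own level has a -35.9 kcal/mol reaction energy between the minima at the two ends of the path, in electronic energy at B3LYP-D3(BJ)/def2-SVP in the gas phase. The free molecules show a -49.4 kcal/mol reaction energy between the separate, relaxed molecules of the two sides, in electronic energy at ωB97M-V/def2-TZVP//B3LYP-D3(BJ)/def2-SVP in the gas phase. The blind forecast of -52.0 kcal/mol for the reaction energy in electronic energy between the separate, relaxed molecules of the two sides at ωB97M-V/def2-TZVP//B3LYP-D3(BJ)/def2-SVP in the gas phase proved 2.6 kcal/mol too low.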